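Before any calculation, the forecaster had the drawn structures, the bonds that change, the level, the medium and the question asked; it had no number from the calculation.

The step as drawn is `O=C[C@]1(Br)C[C@H:1]2[CH:7]=[CH:4][C@@H:2]1[C:8](=O)[O:9]2>>O=[C:8]=[O:9].O=C[C@]1(Br)C[CH:1]=[CH:7][CH:4]=[CH:2]1`. As drawn, from left to right, this step is a retro-Diels-Alder loss of carbon dioxide from the bicyclic adduct of a 2-pyrone and an alkene.

In the reactant a six-membered ring runs through C1, C7, C4, C2, the quaternary carbon that bears the bromine and the formyl group, and a methylene carbon. C7 and C4 share the double bond of that ring. A bridge made of the ester oxygen O9 and the carbonyl carbon C8 links C1 to C2. Two bonds break, C2-C8 and C1-O9. In the drawn products C2-C4 and C7-C1 are double bonds, C4-C7 is a single bond, and O9 and C8, now joined by a double bond, belong to carbon dioxide.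

The forecaster reasoned that the product diene would offer no special stabilization. It reasoned that the driving force would come from opening the bicyclic cage and from forming the very stable small molecule. The forecaster expected the quaternary carbon to stay outside the reacting cycle and to change the barrier only slightly. The forecaster reasoned that the ester oxygen at C1 would make the two breaking bonds unequal. The forecaster thought that the carbon-oxygen bond would be polar and somewhat stiffer, and that the carbon-carbon bond would be weaker. It expected C2-C8 to be stretched further at the transition state than C1-O9. The forecaster judged that the step would be only mildly exothermic in enthalpy. It concluded that the transition state would sit near the middle of the path, with each breaking bond at roughly the midpoint of its change.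

Turning to the calculation, here the level is ωB97M-V/def2-TZVP//B3LYP-D3(BJ)/def2-SVP in the gas phase, energies are told in enthalpy and a barrier is measured from the minimum at the reactant end of the path, save where something else is named. The saddle point on this path has a single imaginary frequency of 532i cm-1, and the path has a single stage. For the balance of the whole step, the calculation arrives at a reaction energy that comes to -10.1 kcal/mol between the minima at the two ends of the path, in enthalpy at ωB97M-V/def2-TZVP//B3LYP-D3(BJ)/def2-SVP in the gas phase. It then places on this step a barrier that comes to 34.9 kcal/mol above the minimum at the reactant end of the path, in enthalpy at ωB97M-V/def2-TZVP//B3LYP-D3(BJ)/def2-SVP in the gas phase. The blind forecast of 30.0 kcal/mol for the barrier in enthalpy above the minimum at the reactant end of the path at ωB97M-V/def2-TZVP//B3LYP-D3(BJ)/def2-SVP in the gas phase proved 4.9 kcal/mol too low.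

The geometry comes next, beginning with the carbon-carbon bond. The path takes it from C2-C8 measuring 1.54 Å at the reactant end of the path to C2-C8 measuring 1.81 Å at the transition state. The forecast of 2.30 Å for C2-C8 proved 0.49 Å too long. The other breaking bond runs from C1-O9 measuring 1.45 Å at the reactant end of the path to C1-O9 measuring 2.16 Å at the transition state. The forecast of 2.08 Å for C1-O9 proved 0.08 Å too short, which counts as a hit. The expectation that C2-C8 would be stretched further than C1-O9 did not hold.

For the bonding, the charges are IAO charges and the bond orders are of Wiberg's kind, in the IAO basis, at B3LYP-D3(BJ)/def2-SVP. The six-membered ring at the saddle point shows a bond order of 1.24 for C2-C4 at the transition state, a bond order of 1.40 for C7-C1 and a bond order of 1.49 for C4-C7. The departing fragment has a bond order of 1.51 for O9-C8. The bond order of C1-O9 at the transition state, 0.28, is smaller than that of C2-C8, 0.57.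

Charges on the bridge run from -0.33 e on O9 at the reactant end of the path to -0.43 e on O9 at the transition state. At the carbonyl carbon the pair is 0.51 e on C8 at the reactant end of the path and 0.52 e on C8 at the transition state.

The motion across the saddle point divides in its own way: C2-C8 makes up 61% of the stretching of the two breaking bonds in the imaginary mode. At the transition state, C2-C8 is less advanced than C1-O9. In terms of progress, C2-C8 has covered 38% of the way to its product bond order at the transition state, and C1-O9 has covered 68% of the way to its product bond order. On average the two breaking bonds stand at 53% of their change in bond order. The blind forecast that the transition state would be central holds: the saddle point is central.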